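Student: How high is the barrier of this rearrangement, and how does a forecast made from the structures alone compare with the calculation?

Tutor: Begin with what the forecaster could see and what it could not. It had the structures, the list of bonds that change, the level and the medium, and it had no number of the calculation. The step as drawn is `C=[C:3](C)[C:4](=O)/[N:7]=[CH:8]\[NH2:9]>>C=[C:3](C)[C@@H:8]([N:7]=[C:4]=O)[NH2:9]`.

Read it from left to right. C3, the alkene carbon that carries the methyl group and the methylene end, sits on the carbonyl carbon C4. C4 is joined to N7, N7 is doubly bonded to C8, and C8 bears the amino nitrogen N9. On the right, C3 sits on C8, which holds N9, N7 and one hydrogen, and N7, C4 and the oxygen make up an isocyanate group. So C3-C8 forms and C4-C3 breaks. C4-N7 gains double-bond character and C8-N7 drops to a single bond.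

The forecaster pictured a four-membered ring of C3, C4, N7 and C8. It pictured C3 partly bonded to both C4 and C8. It reasoned that such a migration should be costly because the bridging carbon would overlap poorly with the two centres. It thought the pi system of C3 could lend some help. The forecaster expected a barrier in the range of forbidden four-centre migrations with some pi assistance. It reasoned that the breaking and forming bonds would both be stretched. It expected a central transition state. It expected C3-C8 to be a bit longer than C4-C3.

Now to the calculation, and to the shape of the path: the path runs in one stage. A word on the energies: barriers are counted from the minimum at the reactant end of the path; unless something else is named they are given in electronic energy, in the gas phase, at ωB97M-V/def2-TZVP//B3LYP-D3(BJ)/def2-SVP. For the height of the climb, on the geometries optimised at B3LYP-D3(BJ)/def2-SVP, the saddle point's and those of the minima on both sides, the barrier in electronic energy above the minimum at the reactant end of the path in the gas phase comes to 69.3 kcal/mol at B3LYP-D3(BJ)/def2-SVP, 69.0 kcal/mol at M06-2X/def2-TZVP and 68.6 kcal/mol at ωB97M-V/def2-TZVP. The blind forecast of 47.0 kcal/mol for the barrier in electronic energy above the minimum at the reactant end of the path at ωB97M-V/def2-TZVP//B3LYP-D3(BJ)/def2-SVP in the gas phase lies 21.6 kcal/mol under the calculated value. Comparing the two ends of the path, the calculation arrives at a reaction energy in electronic energy between the minima at the two ends of the path at ωB97M-V/def2-TZVP//B3LYP-D3(BJ)/def2-SVP in the gas phase that comes to 8.6 kcal/mol.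

Take the geometry bond by bond. For the new bond, the calculation has a C3-C8 distance of 1.53 Å at the product end of the path and a C3-C8 distance of 2.01 Å at the transition state. The forecast of 2.15 Å for C3-C8 is 0.14 Å longer than the calculated value and counts as a hit. For the bond that breaks, the optimised structures have a C4-C3 distance of 1.50 Å at the reactant end of the path and a C4-C3 distance of 1.88 Å at the transition state. The forecast of 1.95 Å for C4-C3 is 0.07 Å longer than the calculated value and counts as a hit. Set side by side, C3-C8 at the transition state, 2.01 Å, is longer than C4-C3, 1.88 Å.

Turn now to how the electrons are shared. The charges are IAO charges and the bond orders are of Wiberg's kind, in the IAO basis, at B3LYP-D3(BJ)/def2-SVP. The calculation places -0.01 e on C3 at the reactant end of the path and -0.12 e on C3 at the transition state. Next come 0.41 e on C4 at the reactant end of the path and 0.46 e on C4 at the transition state. Then there are 0.18 e on C8 at the reactant end of the path and 0.22 e on C8 at the transition state.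

How far have the bonds come? The calculation assigns a C3-C8 bond order of 0.41 and a C4-C3 bond order of 0.47. The remaining bonds stand at a C4-N7 bond order of 1.51, a C8-N7 bond order of 1.07 and an N9-C8 bond order of 1.31. C3-C8 has covered 42% of the way to its product bond order, and C4-C3 has covered 54% of the way to its product bond order. The two forming and breaking bonds have made 48% of their change in bond order on average. The blind forecast that the transition state would be central holds: the saddle point is central.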